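`C[C:5](=[O:8])[C-:2](C)[N+:6]#[C:1]c1ccc(F)cc1`

The skeleton is the same in both reactions: the carbonyl carbon C5 bears O8 and a methyl group and is bonded to C2, C2 carries another methyl group and a formal negative charge, and N6, formally positive, links C2 to C1 through a triple bond. For the 4-fluorophenyl member the reaction as drawn is `C[C:5](=[O:8])[C-:2](C)[N+:6]#[C:1]c1ccc(F)cc1>>C[c:5]1[o:8][c:1](-c2ccc(F)cc2)[n:6][c:2]1C`, and the cyclopropyl member starts from `C[C:5](=[O:8])[C-:2](C)[N+:6]#[C:1]C1CC1`. In each of them C1-O8 forms and closes a ring. The product of either reaction contains a five-membered ring, with the methyl groups of the chain carried over onto it.

The one change is the group on C1: a 4-fluorophenyl group in one member, a cyclopropyl group in the other. C1 gains a bond in this step, and the varied group therefore sits directly on a reacting atom, at one end of the new bond to O8. Three questions are open. How high is the barrier to closure with each group in place? How far has the new bond come at each transition state? Where does each step end?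

For the energies, here the level is ωB97M-V/def2-TZVP//B3LYP-D3(BJ)/def2-SVP in the gas phase, energies are told in electronic energy and a barrier is measured from the reactant at its lowest located minimum, save where something else is named. In the calculation, going from the 4-fluorophenyl member to the cyclopropyl member lowers the barrier in electronic energy above the reactant at its lowest located minimum at ωB97M-V/def2-TZVP//B3LYP-D3(BJ)/def2-SVP in the gas phase by 2.3 kcal/mol, from 4.3 kcal/mol to 2.0 kcal/mol.

The transition states come next, and the bond to ask about is the one that ends on the substituted carbon, C1-O8. For the terms used, by bond order is meant the Wiberg bond order in the IAO basis, at B3LYP-D3(BJ)/def2-SVP. How far has this bond travelled at each saddle point? The share of its change in bond order that C1-O8 has made at the transition state of the 4-fluorophenyl member, 8%, and that at the transition state of the cyclopropyl member, 11%, are about the same. Placed on the path as a whole, the transition state is early in both members.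

At the end of the step stands the closed ring, and for this end point the reaction energy in electronic energy between the reactant and the product, each at its lowest located minimum at ωB97M-V/def2-TZVP//B3LYP-D3(BJ)/def2-SVP in the gas phase for the cyclopropyl member, -49.5 kcal/mol, is higher than that for the 4-fluorophenyl member, -50.7 kcal/mol.

Finally, the two barriers can be read once more from the method behind the optimised structures: the barrier in electronic energy above the reactant at its lowest located minimum at B3LYP-D3(BJ)/def2-SVP in the gas phase for the 4-fluorophenyl member, 3.2 kcal/mol, and that for the cyclopropyl member, 3.1 kcal/mol, are about the same.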